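Shown `CC(C)/[CH:5]=[S+:3]/[O-:2].C[C:9](C)=[CH:8]CC#N>>CC(C)[C@H:5]1[S:3][O:2][C:9](C)(C)[C@H:8]1CC#N`, the forecaster thought of the sulfine carbon C5 as an electrophilic end. On the left of the arrow, C5 carries an isopropyl group and one hydrogen and is double-bonded to S3, and S3 carries O2. The second molecule is an alkene: C8 bears one hydrogen and a cyanomethyl chain, and C9 bears two methyl groups. The step drawn here, read from left to right, is a 1,3-dipolar cycloaddition of a sulfine (a thiocarbonyl oxide) to an alkene. Partner A is `CC(C)/[CH:5]=[S+:3]/[O-:2]`, which bears O2, S3 and C5, and partner B is `C[C:9](C)=[CH:8]CC#N`, which bears C8 and C9. On the right of the arrow stands a ring of five atoms, made up of C5, S3, O2, C9 and C8. Two bonds form, C5-C8 and O2-C9. C5-S3 and C8-C9 each drop to a single bond.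

The forecaster reasoned that the electron density of the alkene would be most available at C8, the less substituted end. It reasoned that the two methyl groups on C9 would push electron density toward C8 and would make C9 the more cationic end. The forecaster concluded that the carbon-carbon bond should lead, with C5-C8 shorter at the transition state. It expected the oxygen to approach C9 from farther away. The forecaster judged sulfines to be moderately reactive dipoles and the alkene to be unactivated, so it guessed a figure for the barrier above the complex of the two molecules. The forecaster assumed that the step would sit roughly midway along its path, and it concluded that the transition state would be central.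

Now for the optimised saddle point. The path has a single stage. The first distance to look at belongs to the new carbon-carbon bond. The optimised structure has a C5-C8 distance of 2.24 Å at the transition state. The forecast of 2.20 Å for C5-C8 is 0.04 Å shorter than the calculated value and counts as a hit. The contact between the oxygen and the dimethyl carbon comes next. Here the calculation shows an O2-C9 distance of 2.26 Å. The forecast of 2.45 Å for O2-C9 is 0.19 Å longer than the calculated value. The finished ring carries a C5-C8 distance of 1.55 Å at the product end of the path and an O2-C9 distance of 1.45 Å.

Distances place the atoms, and bond orders are the next thing to read. The bond orders are of Wiberg's kind, in the IAO basis and the charges are IAO charges, at B3LYP-D3(BJ)/def2-SVP. At the saddle point the two new bonds carry a C5-C8 bond order of 0.37 at the transition state and an O2-C9 bond order of 0.25. The bonds already present in the partners show a C5-S3 bond order of 1.31, a C8-C9 bond order of 1.47 and an S3-O2 bond order of 1.14. How far have the two new bonds come? C5-C8 stands at 38% of its change in bond order, and O2-C9 stands at 28% of its change in bond order. On average the two forming bonds stand at 33% of their change in bond order. The blind forecast that the transition state would be central does not hold: this is an early transition state.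

The question of cost comes now. What follows is electronic energy at M06-2X/def2-TZVP on geometries from B3LYP-D3(BJ)/def2-SVP in the gas phase wherever nothing else is named, with each barrier counted from the complex of the two partners. What does it take to bend the two molecules into the shape they have at the saddle point? The electronic distortion energy of partner B at B3LYP-D3(BJ)/def2-SVP in the gas phase, 7.8 kcal/mol, is smaller than that of partner A, 14.3 kcal/mol. Working against that cost is an electronic interaction energy of -16.3 kcal/mol between the two distorted partners at the transition state at B3LYP-D3(BJ)/def2-SVP in the gas phase. The 14.3 kcal/mol of electronic energy to distort partner A, the 7.8 kcal/mol of electronic energy to distort partner B and the electronic interaction energy of -16.3 kcal/mol between them add up to the barrier of 5.8 kcal/mol in electronic energy above the separated molecules at B3LYP-D3(BJ)/def2-SVP in the gas phase.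

The frontier orbitals are the next thing to read. Partner A offers the HOMO of partner A at -6.7 eV at B3LYP-D3(BJ)/def2-SVP and the LUMO of partner A at -1.9 eV at B3LYP-D3(BJ)/def2-SVP. Partner B offers the HOMO of partner B at -7.1 eV at B3LYP-D3(BJ)/def2-SVP and the LUMO of partner B at -0.1 eV at B3LYP-D3(BJ)/def2-SVP. The gap from the HOMO of partner A to the LUMO of partner B at B3LYP-D3(BJ)/def2-SVP, 6.6 eV, is larger than the gap from the HOMO of partner B to the LUMO of partner A at B3LYP-D3(BJ)/def2-SVP, 5.1 eV. Charge moves across at the saddle point as well: partner A has taken up 0.11 e of charge at the transition state, and partner B has given up 0.11 e of charge at the transition state. Atom by atom, the carbon end of partner A shows -0.36 e on C5 at the reactant end of the path and then -0.27 e on C5 at the transition state. Its oxygen end shows -0.81 e on O2 at the reactant end of the path and then -0.75 e on O2 at the transition state.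

Two energies of the step remain. The closed ring comes with a -27.7 kcal/mol reaction energy in electronic energy between the minima at the two ends of the path at M06-2X/def2-TZVP//B3LYP-D3(BJ)/def2-SVP in the gas phase. The step has to clear a barrier in electronic energy above the complex of the two partners at M06-2X/def2-TZVP//B3LYP-D3(BJ)/def2-SVP in the gas phase that comes to 25.0 kcal/mol. The blind forecast of 22.0 kcal/mol for the barrier in electronic energy above the complex of the two partners at M06-2X/def2-TZVP//B3LYP-D3(BJ)/def2-SVP in the gas phase lies 3.0 kcal/mol under the calculated value.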